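`C[S:7]CC1CC1.COC(=O)[CH2:1][Br:8]`

Notes to self on one saddle point and the several numbers it can carry.

Start with the atoms that react. S7 is the sulfide sulfur, with a methyl group on one side and a cyclopropylmethyl group on the other. C1 is a methylene carbon that carries Br8 and the ester group. The cyclopropyl ring has three carbons. Drawn out, the reaction is `C[S:7]CC1CC1.COC(=O)[CH2:1][Br:8]>>COC(=O)[CH2:1][S@@+:7](C)CC1CC1.[Br-:8]`. The step drawn here, read from left to right, is a bimolecular alkylation of a sulfide by an alkyl halide to a sulfonium salt. S7-C1 forms and C1-Br8 breaks. Two neutral molecules go in, and a sulfonium cation and a bromide anion come out.

The forecaster pictured a lone pair of S7 attacking C1 from the side opposite Br8. It reasoned that the carbonyl next to C1 would stabilize the transition state. Bromide was expected to leave easily, and the sulfide should be a reasonable soft nucleophile. The forecaster expected the ester to bring the barrier down from that of a plain alkyl bromide. The forecaster reasoned that making ions from neutral partners would be uphill in the gas phase. It thought the polar continuum would stabilize both ions. It concluded that the step would run downhill in electronic energy.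

Now the numbers need a convention. The level is ωB97M-V/def2-TZVP//B3LYP-D3(BJ)/ma-def2-SVP (with p functions on hydrogen) in a conductor-like polarizable continuum model of acetonitrile and the energies are given in electronic energy, unless something else is named; a barrier is counted from the separated molecules; the geometries were optimised in that medium too. Bare electronic energy comes first, and the barrier is a 14.6 kcal/mol barrier in electronic energy above the separated molecules at ωB97M-V/def2-TZVP//B3LYP-D3(BJ)/ma-def2-SVP (with p functions on hydrogen) in a conductor-like polarizable continuum model of acetonitrile. The blind forecast of 18.0 kcal/mol for the barrier in electronic energy above the separated molecules at ωB97M-V/def2-TZVP//B3LYP-D3(BJ)/ma-def2-SVP (with p functions on hydrogen) in a conductor-like polarizable continuum model of acetonitrile lies 3.4 kcal/mol over the calculated value.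

That is one kind of energy, and the others belong to the same saddle point. Zero-point energy is the vibrational energy that a molecule keeps even at absolute zero. Including it gives a 15.3 kcal/mol barrier in electronic energy with zero-point energy above the separated molecules at ωB97M-V/def2-TZVP//B3LYP-D3(BJ)/ma-def2-SVP (with p functions on hydrogen) in a conductor-like polarizable continuum model of acetonitrile. Enthalpy comes next, at a 15.4 kcal/mol barrier in enthalpy above the separated molecules at ωB97M-V/def2-TZVP//B3LYP-D3(BJ)/ma-def2-SVP (with p functions on hydrogen) in a conductor-like polarizable continuum model of acetonitrile.

Free energy comes in four versions here, from two treatments of the low modes and two standard states. The harmonic version at one standard state is a 27.3 kcal/mol barrier in free energy (harmonic, 1 atm) above the separated molecules at ωB97M-V/def2-TZVP//B3LYP-D3(BJ)/ma-def2-SVP (with p functions on hydrogen) in a conductor-like polarizable continuum model of acetonitrile. Its partner at the other standard state is a 25.4 kcal/mol barrier in free energy (harmonic, 1 M) above the separated molecules at ωB97M-V/def2-TZVP//B3LYP-D3(BJ)/ma-def2-SVP (with p functions on hydrogen) in a conductor-like polarizable continuum model of acetonitrile. Low modes after Grimme give a 28.3 kcal/mol barrier in free energy (low modes after Grimme, 1 atm) above the separated molecules at ωB97M-V/def2-TZVP//B3LYP-D3(BJ)/ma-def2-SVP (with p functions on hydrogen) in a conductor-like polarizable continuum model of acetonitrile. The last version is a 26.4 kcal/mol barrier in free energy (low modes after Grimme, 1 M) above the separated molecules at ωB97M-V/def2-TZVP//B3LYP-D3(BJ)/ma-def2-SVP (with p functions on hydrogen) in a conductor-like polarizable continuum model of acetonitrile.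

Next question: how far does the number move with the method? The geometries stay put for this comparison. On the geometries optimised at B3LYP-D3(BJ)/ma-def2-SVP (with p functions on hydrogen), the saddle point's and those of the minima on both sides, the barrier in electronic energy above the separated molecules in a conductor-like polarizable continuum model of acetonitrile comes to 6.5 kcal/mol at B3LYP-D3(BJ)/ma-def2-SVP (with p functions on hydrogen), 13.9 kcal/mol at M06-2X/def2-TZVP, 15.6 kcal/mol at ωB97X-D/def2-TZVP and 14.6 kcal/mol at ωB97M-V/def2-TZVP.

The medium comes last. Going from the gas phase to a conductor-like polarizable continuum model of acetonitrile at B3LYP-D3(BJ)/ma-def2-SVP (with p functions on hydrogen), both on the geometries optimised in a conductor-like polarizable continuum model of acetonitrile, in electronic energy, lowers the barrier, counted from the separated molecules, by 6.6 kcal/mol. For a second continuum, going from the gas phase to a conductor-like polarizable continuum model of dichloromethane at B3LYP-D3(BJ)/ma-def2-SVP (with p functions on hydrogen), both on the geometries optimised in a conductor-like polarizable continuum model of acetonitrile, in electronic energy, lowers the barrier, counted from the separated molecules, by 5.7 kcal/mol. And for a third, going from the gas phase to a conductor-like polarizable continuum model of water at B3LYP-D3(BJ)/ma-def2-SVP (with p functions on hydrogen), both on the geometries optimised in a conductor-like polarizable continuum model of acetonitrile, in electronic energy, lowers the barrier, counted from the separated molecules, by 6.7 kcal/mol.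

Where does the step lead? The calculation finds a reaction energy in electronic energy between the separate, relaxed molecules of the two sides at ωB97M-V/def2-TZVP//B3LYP-D3(BJ)/ma-def2-SVP (with p functions on hydrogen) in a conductor-like polarizable continuum model of acetonitrile that comes to -7.1 kcal/mol. The path has a reaction energy in electronic energy between the minima at the two ends of the path at ωB97M-V/def2-TZVP//B3LYP-D3(BJ)/ma-def2-SVP (with p functions on hydrogen) in a conductor-like polarizable continuum model of acetonitrile that comes to -7.7 kcal/mol. The same path shows a reaction energy in electronic energy between the minima at the two ends of the path at B3LYP-D3(BJ)/ma-def2-SVP (with p functions on hydrogen) in a conductor-like polarizable continuum model of acetonitrile that comes to -7.7 kcal/mol. On the energy of the whole change, the blind forecast of -4.0 kcal/mol for the reaction energy in electronic energy between the separate, relaxed molecules of the two sides at ωB97M-V/def2-TZVP//B3LYP-D3(BJ)/ma-def2-SVP (with p functions on hydrogen) in a conductor-like polarizable continuum model of acetonitrile lies 3.1 kcal/mol over the calculated value.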